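The reaction as drawn is `CC(=O)/[CH:7]=[N+:6](\C)[CH2-:3].CO/[CH:2]=[CH:1]/C>>CO[C@@H:2]1[C@H:7](C(C)=O)[N:6](C)[CH2:3][C@H:1]1C`. As drawn, from left to right, this step is a 1,3-dipolar cycloaddition of an azomethine ylide to an alkene. On the ylide, C7 is a carbon with one hydrogen that carries an acetyl group and is double-bonded to N6. N6 bears a formal positive charge and a methyl group, and its third neighbour, C3, is a methylene end with a formal negative charge. On the alkene, C2 carries a methoxy group and C1 a methyl group, and these two substituents are drawn trans across C2-C1. Two bonds form: C7-C2 joins the acetyl-bearing carbon to the methoxy-bearing carbon, and C3-C1 joins the methylene end to the methyl-bearing carbon. C2-C1 drops to a single bond, and the carbon-nitrogen double bond of the ylide is drawn single in the product, where neither N6 nor C3 carries a formal charge. The product is a pyrrolidine, a five-membered ring of C1, C2, C7, N6 and C3, and C1, C2 and C7 are drawn there as stereocentres. The zero of every barrier is the separated molecules; every structure stays as optimised in the gas phase; a solvent model changes the energy alone; the barriers told here are electronic energies, all at B3LYP-D3(BJ)/def2-SVP. For this step the calculation gives a barrier of 2.5 kcal/mol in the gas phase and of 4.9 kcal/mol in a conductor-like polarizable continuum model of acetonitrile, a shift of +2.4 kcal/mol with the change of medium. Taking the 168 counted steps of the class together, the same change of medium shifts the barrier by +2.4 kcal/mol in the median, and by +1.6 kcal/mol to +3.5 kcal/mol in eight of ten; this step belongs to those counted and lies within that span. Where a further step of this class comes in, the barrier in the conductor-like model of acetonitrile is estimated as the one in the gas phase plus 2.4 kcal/mol, in most cases within 1.1 kcal/mol, the farthest that the span runs from its median; that margin is on the change of medium alone. For the step at hand, 2.5 kcal/mol plus 2.4 kcal/mol gives 4.9 kcal/mol, the very value computed in the conductor-like model of acetonitrile, to the tenth; with nothing added the gap would be 2.4 kcal/mol.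

How often such an estimate holds was counted on some computed cases of the class; for further cases it may hold less often.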